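Bonds to make and break in `[CH:6]#[N+:5][CH2-:1].CO/[CH:8]=[CH:9]/[N+](=O)[O-]>>CO[C@H:8]1[CH2:1][N:5]=[CH:6][C@@H:9]1[N+](=O)[O-]`: C6-C9 and C1-C8 form, and nothing breaks outright. The step drawn here, read from left to right, is a 1,3-dipolar cycloaddition of a nitrile ylide to an alkene. The ylide is a chain of three heavy atoms, C6, N5 and C1. C6 is a terminal carbon carrying one hydrogen, joined by a triple bond to N5. N5 carries the formal positive charge. C1 is a methylene end with the formal negative charge, joined to N5 by a single bond. Nothing else hangs on this chain. The alkene is two carbons, C8 and C9, each with one hydrogen. C8 carries the methoxy group through its oxygen; C9 carries the nitro group through its nitrogen. The double bond is drawn trans, with methoxy and nitro on opposite sides of it. Note to self: the pairing is C1 with the methoxy carbon C8, and C6 with the nitro carbon C9, so each end of the ylide takes one alkene carbon. C9-C8 drops to a single bond. What is new in the product is a five-membered ring, running C8, C1, N5, C6, C9, with a carbon-nitrogen double bond in place of the triple bond and neither formal charge left on the ring atoms. The methoxy and nitro groups stay on C8 and C9, and those two carbons are now drawn as stereocentres. The nitro group keeps its own formal charges. Electronic energies in the gas phase, barriers from the separated molecules; both levels on geometries from B3LYP-D3(BJ)/def2-SVP. Between B3LYP/def2-SVP and B3LYP-D3(BJ)/def2-SVP this step's barrier moves by -7.1 kcal/mol: from 11.6 kcal/mol to 4.5 kcal/mol. Of its class 102 steps are computed alike: for them that move has a median of -7.1 kcal/mol, and eight of ten lie between -8.1 kcal/mol and -6.3 kcal/mol: this step lies inside that span. Add the class's median to a barrier at B3LYP/def2-SVP: in eight of ten or more of these steps the sum lay within 1.0 kcal/mol of the barrier at B3LYP-D3(BJ)/def2-SVP; on a next step of the class allow for as much. Tried on this step: 4.5 kcal/mol expected, 4.5 kcal/mol found at B3LYP-D3(BJ)/def2-SVP: off by 0.0 kcal/mol, inside the allowance.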